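The bonds that have to be made and broken are named by the labels in `O=[S@@:7]1[CH2:1][C:3](c2ccco2)=[CH:8][CH2:2][O:5]1>>O=[S:7]=[O:5].c1coc([C:3](=[CH2:1])[CH:8]=[CH2:2])c1`. The step drawn here, read from left to right, is a retro-hetero-Diels-Alder loss of sulfur dioxide from a sultine to a diene. The left side is one molecule, the sultine `O=[S@@:7]1[CH2:1][C:3](c2ccco2)=[CH:8][CH2:2][O:5]1`, with a six-membered ring of S7, C1, C3, C8, C2 and O5. The right side has two molecules, sulfur dioxide `O=[S:7]=[O:5]` and the diene `[CH2:2]=[CH:8][C:3](=[CH2:1])c1ccco1`. Two bonds break, C1-S7 and C2-O5. No new bond appears between atoms that are unbonded on the left. C1-C3 rises to a double bond, and C8-C2 rises to a double bond. C3-C8, the double bond of the sultine ring, drops to a single bond. O5-S7 rises to a double bond. In the sultine, S7 is a stereocentre and carries a second oxygen, drawn doubly bonded, beside the ring oxygen O5. C1 and C2 each carry two hydrogens and end up as the two methylene ends of the diene. C8 carries one hydrogen. C3 carries a furan ring, attached through the furan carbon next to the furan oxygen, and on the right that ring stands on an inner carbon of the diene. The two levels differ in how the energy is computed, not in the structures: the geometries are those of B3LYP-D3(BJ)/def2-SVP; reaction energies are differences between the separate, relaxed molecules of the two sides; the energies are electronic, in the gas phase. This step's reaction energy is 12.5 kcal/mol at B3LYP/def2-SVP and 18.5 kcal/mol at B3LYP-D3(BJ)/def2-SVP; the shift is +6.0 kcal/mol. Among the 326 steps counted for this class, the median shift is +7.7 kcal/mol, with eight of ten between +6.0 kcal/mol and +8.9 kcal/mol; this step, one of those counted, lies at the lower end of that span. With a further step of this class in hand, the reaction energy at B3LYP-D3(BJ)/def2-SVP is estimated as the one at B3LYP/def2-SVP plus 7.7 kcal/mol, with a margin of 1.7 kcal/mol (how far that span reaches from its median); that margin is on the change of level alone. This step by the rule: 12.5 kcal/mol plus 7.7 kcal/mol comes to 20.2 kcal/mol, where B3LYP-D3(BJ)/def2-SVP gives 18.5 kcal/mol; the difference, 1.7 kcal/mol, is inside the margin. A basis as small as def2-SVP describes oxidised sulfur poorly. With the geometries unchanged, a better level, ωB97M-V/def2-TZVP, gives this step a reaction energy of +12.0 kcal/mol.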